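I start from the drawing: `C[CH2:5][OH:4].C[C:8](Cc1ccccn1)=[O:1]>>C[CH:5]=[O:4].C[C@@H:8](Cc1ccccn1)[OH:1]`. On the left, C5 carries a methyl group, O4 and H5, and O4 carries H4. C8 carries a methyl group, a methylene group and O1 as its carbonyl oxygen. The methylene group links C8 to a ring. That ring has six members, one of them nitrogen. The methylene group is attached to the ring carbon next to that nitrogen.

Now I read the changes off the two sides. H5 moves from C5 to C8, so H5-C5 breaks and H5-C8 forms. H4 moves from O4 to O1, so O4-H4 breaks and H4-O1 forms. Two bonds form and two break. On the right, C5-O4 rises to a double bond and C8-O1 drops to a single bond.

As drawn, from left to right, this step is an uncatalysed transfer of two hydrogens from an alcohol to a carbonyl group.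

How high is the saddle point between these two ends? Does that height stay one number when the kind of energy changes?

I fix the convention now. The setting, unless another is named: electronic energy, ωB97M-V/def2-TZVP//B3LYP-D3(BJ)/def2-SVP, the gas phase, with a barrier measured from the separated molecules. The calculation finds a barrier that comes to 28.6 kcal/mol in electronic energy above the separated molecules at ωB97M-V/def2-TZVP//B3LYP-D3(BJ)/def2-SVP in the gas phase. That is my starting number.

I go through the kinds of energy in turn, and zero-point energy comes next. With that term in, the saddle point carries a barrier that comes to 25.7 kcal/mol in electronic energy with zero-point energy above the separated molecules at ωB97M-V/def2-TZVP//B3LYP-D3(BJ)/def2-SVP in the gas phase.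

Now enthalpy. For this kind I write down a barrier that comes to 24.9 kcal/mol in enthalpy above the separated molecules at ωB97M-V/def2-TZVP//B3LYP-D3(BJ)/def2-SVP in the gas phase.

Free energy is the next kind, and I take harmonic modes to begin with. I note a barrier that comes to 38.4 kcal/mol in free energy (harmonic, 1 atm) above the separated molecules at ωB97M-V/def2-TZVP//B3LYP-D3(BJ)/def2-SVP in the gas phase.

Then I change the treatment of the low modes and keep the standard state. That choice brings a barrier that comes to 38.9 kcal/mol in free energy (low modes after Grimme, 1 atm) above the separated molecules at ωB97M-V/def2-TZVP//B3LYP-D3(BJ)/def2-SVP in the gas phase.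

The standard state remains to be changed. For dissolved molecules, the standard state fixes the concentration at which each species is counted, a set number of moles per litre in place of a set pressure. I go back to harmonic modes for this change. Here I write a barrier that comes to 36.5 kcal/mol in free energy (harmonic, 1 M) above the separated molecules at ωB97M-V/def2-TZVP//B3LYP-D3(BJ)/def2-SVP in the gas phase.

Last, I make both changes at once. The result is a barrier that comes to 37.0 kcal/mol in free energy (low modes after Grimme, 1 M) above the separated molecules at ωB97M-V/def2-TZVP//B3LYP-D3(BJ)/def2-SVP in the gas phase.

The geometry level has its own shifts, and I note two of them. At B3LYP-D3(BJ)/def2-SVP in the gas phase, electronic energy with zero-point energy in place of electronic energy lowers the barrier, counted from the separated molecules, by 2.9 kcal/mol. At B3LYP-D3(BJ)/def2-SVP in the gas phase, free energy (low modes after Grimme, 1 M) in place of electronic energy raises the barrier, counted from the separated molecules, by 8.4 kcal/mol.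

Where does the step lead? The step shows a reaction energy that comes to 3.5 kcal/mol in electronic energy between the minima at the two ends of the path at B3LYP-D3(BJ)/def2-SVP in the gas phase. It carries a reaction energy that comes to 1.7 kcal/mol in electronic energy between the minima at the two ends of the path at ωB97M-V/def2-TZVP//B3LYP-D3(BJ)/def2-SVP in the gas phase.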